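I start where the forecaster started, with the drawing: `c1ccc([N-:7][N+:2]#[CH:9])cc1.CS[C:8]#[C:5]C>>CS[c:8]1[cH:9][n:2][n:7](-c2ccccc2)[c:5]1C`. The forecaster thought at once that both new bonds would form in a single transition state. The step drawn here, read from left to right, is a 1,3-dipolar cycloaddition of a nitrile imine to an alkyne. Partner A is `[CH:9]#[N+:2][N-:7]c1ccccc1`, which bears N2, N7 and C9, and partner B is `C[C:5]#[C:8]SC`, which bears C5 and C8. I read the drawing atom by atom. N7 carries the phenyl ring and C9 carries only a hydrogen. C8 carries the methylthio group and C5 the methyl group. Two bonds form, C9-C8 and N7-C5, and a ring of five atoms closes.

Now I follow the forecaster's reasoning step by step. The forecaster reasoned that the bare carbon C9 would be the more reactive end of the dipole. It thought that N7 would be shielded by its phenyl group. It reasoned that the sulfur on C8 would make C8 the carbon best able to engage C9. It assumed that the methyl group would make C5 the partner for N7, and that this contact would develop later. The forecaster expected C9-C8 to be clearly more advanced at the transition state, with N7-C5 trailing. The forecaster reasoned that a high-energy dipole and a strongly downhill ring closure should hold the barrier down. It thought that the internal alkyne would add some resistance. The forecaster concluded that a strongly exothermic step with both bonds still long would have an early transition state.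

I leave the reasoning there and turn to the calculation. Here the level is ωB97M-V/def2-TZVP//B3LYP-D3(BJ)/def2-SVP in the gas phase, energies are told in electronic energy and a barrier is measured from the separated molecules, save where something else is named. I take the energy of the whole step to begin with. The step comes with a -108.3 kcal/mol reaction energy between the separate, relaxed molecules of the two sides, in electronic energy at ωB97M-V/def2-TZVP//B3LYP-D3(BJ)/def2-SVP in the gas phase. Now the height of the pass. The calculation gives a barrier that comes to 7.9 kcal/mol above the separated molecules, in electronic energy at ωB97M-V/def2-TZVP//B3LYP-D3(BJ)/def2-SVP in the gas phase. The blind forecast of 14.0 kcal/mol for the barrier in electronic energy above the separated molecules at ωB97M-V/def2-TZVP//B3LYP-D3(BJ)/def2-SVP in the gas phase lies 6.1 kcal/mol over the calculated value.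

Next I ask what it costs to reach the saddle point. The electronic distortion energy of partner A at B3LYP-D3(BJ)/def2-SVP in the gas phase, 9.7 kcal/mol, is larger than that of partner B, 6.5 kcal/mol. Against that stands an electronic interaction energy of -11.8 kcal/mol between the two distorted partners at the transition state at B3LYP-D3(BJ)/def2-SVP in the gas phase. I look at the orbitals too. The gap from the HOMO of partner A to the LUMO of partner B at B3LYP-D3(BJ)/def2-SVP, 6.1 eV, is larger than the gap from the HOMO of partner B to the LUMO of partner A at B3LYP-D3(BJ)/def2-SVP, 4.3 eV.

On to the geometry of the saddle point, one new bond at a time. The optimised structure has C9-C8 measuring 2.29 Å at the transition state. The forecast of 2.22 Å for C9-C8 is 0.07 Å shorter than the calculated value and counts as a hit. I go to the nitrogen end. There the structure shows N7-C5 measuring 2.54 Å. The forecast of 2.50 Å for N7-C5 is 0.04 Å shorter than the calculated value and counts as a hit. I want a scale for these two lengths, so I look at the finished ring. There stand C9-C8 measuring 1.42 Å at the product end of the path and N7-C5 measuring 1.37 Å.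

How far have the bonds come? The bond orders are of Wiberg's kind, in the IAO basis and the charges are IAO charges, at B3LYP-D3(BJ)/def2-SVP. At the saddle point I read C9-C8 with a bond order of 0.23 at the transition state and N7-C5 with a bond order of 0.15. The old framework shows C8-C5 with a bond order of 2.49, C9-N2 with a bond order of 2.14 and N2-N7 with a bond order of 1.42. Partner A has given up 0.03 e of charge at the transition state, and partner B has taken up 0.03 e of charge at the transition state. C9-C8 stands at 18% of its change in bond order at the transition state, and N7-C5 stands at 12% of its change in bond order. The two forming bonds have made 15% of their change in bond order on average. The blind forecast that the transition state would be early holds: the transition state is early.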